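Bonds to make and break, going by `CC[C@@H:4](C)[C:3](=O)[CH:7]=[N+:2]=[N-:8]>>CC[C@@H:4](C)[CH:7]=[C:3]=O.[N:2]#[N:8]`: C4-C7 forms, C4-C3 breaks, C7-N2 breaks. Two other bonds change order: C3-C7 rises to a double bond, and N2-N8, double in the diazo group as drawn, becomes the triple bond of `N#N`.

Now the atoms. In `CC[C@@H:4](C)[C:3](=O)[CH:7]=[N+:2]=[N-:8]`, C3 is the carbonyl carbon, with C4 on one side and C7 on the other. C4 is a stereocentre bearing a methyl group, an ethyl group and a hydrogen. C7 bears one hydrogen and the diazo group, the chain C7, N2, N8. N2 carries the formal plus charge and N8 the formal minus charge.

Bookkeeping, one carbon at a time. C3 starts with oxygen, C4 and C7 as neighbours and ends with oxygen and C7 alone, doubly bonded to both, in the ketene `CC[C@@H:4](C)[CH:7]=[C:3]=O`. C7 starts with hydrogen, C3 and N2 and ends with hydrogen, C3 and C4. So the alkyl group that stood on C3 stands on C7 in the product. C4 keeps its ethyl, methyl and hydrogen throughout, and its drawn configuration mark stands unchanged, with C7 in the slot of C3. N2 and N8 end up bonded only to each other, and the product side has no formal charges at all. All six carbons and the oxygen stay in the one organic product; the pair of nitrogens is what is lost.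

All of this is drawn as a single step, reactant to products across one saddle point, so one barrier is the number to ask for. How high is it?

Energies are electronic, at B3LYP-D3(BJ)/def2-SVP; the barrier is counted from the minimum at the reactant end of the path; each number in a solvent rests on single points at the gas-phase geometries and is set against the gas phase; 0.5 kcal/mol or less counts as about the same. The calculation gives this step a barrier of 42.1 kcal/mol in the gas phase. The carbonyl oxygen, unlabelled, stays on C3 from one end of the step to the other. With the conductor-like model, acetonitrile lowers the barrier by 0.5 kcal/mol; toluene lowers it by 0.3 kcal/mol: both count as about the same as in the gas phase. With SMD, acetonitrile lowers the barrier by 0.2 kcal/mol; toluene raises it by 0.6 kcal/mol: the first counts as about the same as in the gas phase. C7 carries its one hydrogen on both sides of the reaction. Between the conductor-like model and SMD the barrier differs most for toluene: by 0.9 kcal/mol, SMD's being the higher. Charges are IAO charges. The labelled atoms are C3, the carbonyl carbon; C4, the stereocentre; C7, the diazo carbon; and N2 and N8 of the diazo group; at them C4-C7 forms, C4-C3 and C7-N2 break, C3-C7 rises to a double bond and N2-N8 becomes a triple bond. Signs aside, the labelled atoms bear 0.39 e less charge at the transition state than at the reactant end of the path. Take 100 steps computed alike whose labelled atoms bear over 0.10 e less charge, signs aside, at the transition state: acetonitrile in the conductor-like model lowers the barrier in 31 of them, leaves it about the same in 35 and raises it in 34; this step is among the 35 with about the same barrier; in SMD acetonitrile leaves this step's barrier about the same. On the same geometries the more reliable ωB97M-V/def2-TZVP gives this step a gas-phase barrier of 33.8 kcal/mol.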